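`[Au+:5]<-1(<-[C:3](#[C:4]1C)c1cc(cc(c1[NH2:1])F)NC(=O)C1(CC1)C(=O)Nc1ccc(cc1)F)<-[C:2]1N(C(=C(N1C)C)C)C`

Next to the gold atom Au5 sit the ring carbon C2 and the alkyne carbons C3 and C4, the latter pair held side-on, as the step sets out: `[Au+:5]<-1(<-[C:3](#[C:4]1C)c1cc(cc(c1[NH2:1])F)NC(=O)C1(CC1)C(=O)Nc1ccc(cc1)F)<-[C:2]1N(C(=C(N1C)C)C)C>>[Au:5](<-[C:2]1N(C(C)=C(C)N1C)C)[C:3]1c2c([NH2+:1][C:4]=1C)c(cc(NC(C1(C(Nc3ccc(F)cc3)=O)CC1)=O)c2)F`. The source of both energies and geometries is OrbMol v2, a neural network potential. The ligands of Au5 at the start include a tetramethyl imidazolylidene carbene. C4 carries a methyl group, and C3 carries a benzene ring whose neighbouring ring carbon bears the amino nitrogen N1. Beside that carbon sits a fluorine atom, and further round the ring an amide chain runs through a cyclopropane to a fluorophenyl group. What happens here is the closure of a five-membered ring by a neighbouring heteroatom on a gold-bound alkyne. As the drawing has it, C4-N1 forms, and Au5-C4 breaks. The end of the step has Au5 on C2 and C3 alone, with C3 and C4 now in a ring fused to the benzene ring, C4 still carrying its methyl group and N1 its hydrogens. How far does N1 stand from C4 in the transition state, and how soon does Au5 release C4? C4-N1 goes from 2.33 Å at the transition state to 1.53 Å in the product form. Au5-C4 moves from 2.24 Å in the reactant form to 2.78 Å at the saddle and to 3.09 Å in the product form. What happens to the alkyne unit and its angle at C3? C3-C4 is 1.23 Å in the reactant form, 1.26 Å in the transition structure and 1.33 Å in the product form, and the angle Au5-C3-C4 runs from 74° in the reactant form to 110° at the transition state and to 131° in the product form. Does Au5 stay on C3, and does the carbene side take part? Au5-C3 comes to 2.10 Å at the transition state, against 2.24 Å in the reactant form and 2.05 Å in the product form. Au5-C2 stands at 2.04 Å at the transition state, against 2.03 Å in the reactant form and 2.05 Å in the product form, and the angle C2-Au5-C3 runs from 173° at the transition state to 175° in the product form. What does the whole step cost in energy? OrbMol v2 was fitted to ωB97M-V/def2-TZVPD; a small network trained at that level on similar steps corrected its electronic energies. The system carries one positive charge in all, and no counterion was included, and zero-point energy is left out of the electronic energies. Energies are gas-phase electronic energy, counted from the first minimum. The path crosses a saddle point 13.6 kcal/mol above the start. One starting conformer stands behind the barrier. The second minimum sits 5.3 kcal/mol below the first. The product form faces a barrier of 18.9 kcal/mol for the way back.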